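Faced with `C/[C:2](=[CH:9]/[C:8](c1ccccc1F)=[O:3])[O:5][SiH3:1]>>C[C:2](/[CH:9]=[C:8](/c1ccccc1F)[O:3][SiH3:1])=[O:5]`, the forecaster thought of one silyl group shuttling between two oxygens. Read the drawing plainly. On the left, silicon sits on O5, and O5 is joined to C2, the carbon that carries the methyl group. C2 is double-bonded to C9, C9 is single-bonded to C8, and C8 carries the fluorinated ring and the carbonyl oxygen O3. On the right, silicon sits on O3, and O5 is the carbonyl oxygen on C2. So O3-Si1 forms and O5-Si1 breaks in the same step, while C8-C9 rises to a double bond, C2-O5 rises to a double bond, O3-C8 drops to a single bond and C9-C2 drops to a single bond.

As drawn, from left to right, this step is a 1,5-shift of a silyl group between the two oxygens of a silyl enol ether of a 1,3-dicarbonyl compound.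

The forecaster reasoned that a conjugated chain would hold both oxygens within reach of silicon. It pictured silicon bound to both oxygens at once at the transition state. The forecaster argued that silicon would accept five neighbours readily. It judged the oxygens of the chain excellent donors. The forecaster reasoned that a silyl group with only hydrogens on silicon should make the approach of O3 easy. It concluded that the climb should be easier than ordinary bond reorganisations.

For the two silicon-oxygen bonds the forecaster expected stretching beyond a normal single bond, with clear bonding left in both. The forecaster reasoned that the fluorinated ring should make O3 a slightly poorer donor than the oxygen on the methyl side. It expected the forming bond to stay marginally longer than the breaking one. The forecaster argued that the two sides should lie close in energy. It concluded that the transition state should sit near the midpoint of the path.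

Now to what the calculation gives. What follows is electronic energy with zero-point energy at PBE0-D3(BJ)/def2-TZVP on geometries from B3LYP-D3(BJ)/def2-SVP in the gas phase wherever nothing else is named, with each barrier counted from the reactant at its lowest located minimum. Two side checks come ahead of the main figure. Going from the gas phase to the SMD (solvation model based on density) continuum model of acetonitrile at B3LYP-D3(BJ)/def2-SVP, in electronic energy, lowers the barrier, counted from the reactant at its lowest located minimum, by 1.5 kcal/mol. Going from the gas phase to the SMD (solvation model based on density) continuum model of toluene at B3LYP-D3(BJ)/def2-SVP, in electronic energy, moves the barrier, counted from the reactant at its lowest located minimum, by 0.7 kcal/mol, which counts as about the same. Then the method is varied. Keeping the structures of the saddle point and of the minima on both sides as B3LYP-D3(BJ)/def2-SVP gave them, the barrier in electronic energy with zero-point energy above the reactant at its lowest located minimum in the gas phase is 3.7 kcal/mol at B3LYP-D3(BJ)/def2-SVP, 3.4 kcal/mol at B3LYP/6-31G(d), 3.0 kcal/mol at M06-2X/6-31G(d), 4.6 kcal/mol at ωB97X-D/6-311+G(d,p) and 2.5 kcal/mol at PBE0-D3(BJ)/def2-TZVP. The blind forecast of 14.0 kcal/mol for the barrier in electronic energy with zero-point energy above the reactant at its lowest located minimum at PBE0-D3(BJ)/def2-TZVP//B3LYP-D3(BJ)/def2-SVP in the gas phase lies 11.5 kcal/mol over the calculated value.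

Next comes the saddle point itself, the structure every chemist wants to see. It carries a single imaginary frequency of 234i cm-1. In that mode, of the stretching of the two forming and breaking bonds in the imaginary mode, O3-Si1 makes up 49%. The other share is plain as well: of the stretching of the two forming and breaking bonds in the imaginary mode, O5-Si1 makes up 51%.

Take the bond being made. The finished product has O3-Si1 measuring 1.73 Å at the product end of the path, and the saddle point has O3-Si1 measuring 1.89 Å at the transition state. The forecast of 1.97 Å for O3-Si1 is 0.08 Å longer than the calculated value and counts as a hit.

Now the bond being given up. The starting molecule has O5-Si1 measuring 1.73 Å at the reactant end of the path, and the saddle point has O5-Si1 measuring 1.89 Å at the transition state. The forecast of 1.90 Å for O5-Si1 is 0.01 Å longer than the calculated value and counts as a hit. Side by side, O3-Si1 at the transition state, 1.89 Å, and O5-Si1, 1.89 Å, are about the same.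

Lengths tell only part of what a chemist wants to know about this structure, so bond orders come in here. Bond orders are Wiberg bond orders in the IAO basis and charges are IAO charges, at B3LYP-D3(BJ)/def2-SVP. The two silicon-oxygen contacts show a bond order of 0.47 for O3-Si1 at the transition state and a bond order of 0.48 for O5-Si1. The two carbon-carbon links of the chain show a bond order of 1.35 for C8-C9 and a bond order of 1.35 for C9-C2. The two carbon-oxygen links show a bond order of 1.38 for C2-O5 and a bond order of 1.35 for O3-C8.

Charges belong beside their starting values. The oxygen giving up silicon has O5 with a charge of -0.53 e at the reactant end of the path, against O5 with a charge of -0.47 e at the transition state. The receiving oxygen has O3 with a charge of -0.46 e at the reactant end of the path, against O3 with a charge of -0.48 e at the transition state. Silicon itself has Si1 with a charge of 0.87 e at the reactant end of the path, against Si1 with a charge of 0.85 e at the transition state.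

How far along the path does the saddle point stand? O3-Si1 has made 60% of its change in bond order, and O5-Si1 has made 41% of its change in bond order. On average the two forming and breaking bonds stand at 50% of their change in bond order. On the position of the saddle point, the blind forecast that the transition state would be central holds: the transition state is central.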